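Student: How can I get a figure for the barrier of this hydrogen loss before anything has been worked out for the molecule itself?

Tutor: Start with the drawing. The reactant is `C[CH2:6][N:9]1[C@H](CO)[CH2:3]1`. It has a three-membered ring made of the nitrogen N9 and two carbons. One ring carbon carries a hydroxymethyl group. The other ring carbon is C3, which carries H3. Outside the ring, N9 carries an ethyl group, and the carbon of that group bound to nitrogen is C6, which carries H6. So C6 and C3 are both neighbours of N9, and each of the two holds one of the named hydrogens.

Now the products, `C[CH-:6][N+:9]1=[CH:3][C@H]1CO` and `[H][H]`. H6 and H3 have left as a molecule of their own, so the H6-H3 bond forms, C6-H6 breaks and C3-H3 breaks. What stays behind is drawn with a negative formal charge on C6, a positive one on N9, and a double bond between N9 and C3 inside the ring.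

To put a number on this we look at reactions with the same bond changes.

The class is defined by the bonds that form, break and change their bond order (H6-H3 forms, C6-H6 and C3-H3 break, and C6-N9 changes its bond order), by one reactant molecule and by the data set of Grambow, Pattanaik and Green, computed anew at B3LYP-D3(BJ)/def2-SVP; nothing else is shared by rule. The numbers of the class are counted over 35 of the reactions of this class from the data set of Grambow, Pattanaik and Green that we have computed anew, each with a path of our own that joins its two ends.

Before the energies, one convention: energies are given in electronic energy at ωB97M-V/def2-TZVP//B3LYP-D3(BJ)/def2-SVP in the gas phase, unless something else is named, and a barrier is counted from the minimum at the reactant end of the path. How high do these relatives lie? The count over them yields a median barrier of the class of 89.1 kcal/mol in electronic energy above the minimum at the reactant end of the path. Toward the bottom of the spread stands a 10th-percentile barrier of the class of 78.1 kcal/mol. The median is our anchor, a number of the group and not of our molecule.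

What does the card then say for our own case, and how did that turn out? Here the class card's estimate of 89.0 kcal/mol for the barrier in electronic energy above the minimum at the reactant end of the path at ωB97M-V/def2-TZVP//B3LYP-D3(BJ)/def2-SVP in the gas phase, made without this reaction, came out 3.3 kcal/mol too low. How good is such an estimate across the group? The test gives a mean absolute error of 5.1 kcal/mol for the card's own estimate of the barrier in electronic energy (the median of the other members), each member left out in turn.

Now the reaction's own energies. For our molecule the calculation finds a 92.3 kcal/mol barrier in electronic energy above the minimum at the reactant end of the path at ωB97M-V/def2-TZVP//B3LYP-D3(BJ)/def2-SVP in the gas phase. The products end lies at a reaction energy of 81.1 kcal/mol in electronic energy between the minima at the two ends of the path at ωB97M-V/def2-TZVP//B3LYP-D3(BJ)/def2-SVP in the gas phase, and beside it the group has a median reaction energy of the class of 76.6 kcal/mol in electronic energy. Where on the path does the saddle point sit? In the computed path this is a late transition state.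

The same game can be played with the lengths of the three bonds. For the new bond, the class card's estimate of 0.90 Å for H6-H3 at the transition state, made without this reaction, came out 0.01 Å too long; the optimised saddle point has an H6-H3 distance of 0.89 Å at the transition state. For the bond at the ring carbon, the class card's estimate of 1.72 Å for C3-H3 at the transition state, made without this reaction, came out 0.01 Å too long, and the group's spread has a 90th-percentile C3-H3 length of 1.84 Å at the transition states of the class. For the bond at the ethyl carbon, the spread runs between a 10th-percentile C6-H6 length of 1.73 Å and a 90th-percentile C6-H6 length of 2.01 Å. For that bond the class card's estimate of 1.88 Å for C6-H6 at the transition state, made without this reaction, came out 0.14 Å too short. How do the two breaking bonds compare in our own saddle point? There C6-H6 at the transition state, 2.02 Å, is longer than C3-H3, 1.71 Å.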